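What does a reader see at once in `C#[C:9][C:8](C)(N)[C-:1]=[NH2+:3]`? The forecaster thought of a shift of the alkynyl group from one carbon to its neighbour. As drawn, C1 bears a formal negative charge and is doubly bonded to the positively charged N3, while C8 is a quaternary carbon with a methyl group, an amino group and the alkynyl group whose inner carbon is C9. In `C#[C:9]/[C:1]([NH2:3])=[C:8](\C)N` the formal charges are gone. C8-C9 breaks and C1-C9 forms. C1-C8 rises to a double bond, and C1-N3 drops to a single bond.

What would the saddle point look like? The forecaster pictured a bridged arrangement with C9 over the bond between the two carbons. It reasoned that the alkynyl group should migrate well, since its pi system could take up electron density from both carbons at once. Both partial bonds were expected to be long and roughly alike. The forecaster reasoned that the driving force would pull the saddle toward the reactant side, so the breaking bond should be the shorter of the two. The forecaster judged the geometry to be balanced all the same, and it concluded that the position would be central. For the barrier, the forecaster reasoned that the bridged geometry should cost energy while the loss of charge separation should help.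

Now to the calculation, one question at a time. How long is the new bond when the energy peaks? The optimised saddle point has a C1-C9 distance of 1.66 Å at the transition state, against a C1-C9 distance of 1.42 Å at the product end of the path. On this distance, the blind forecast of 1.95 Å for C1-C9 at the transition state was 0.29 Å too long. And the bond that has to go? It starts from a C8-C9 distance of 1.47 Å at the reactant end of the path and the saddle point shows a C8-C9 distance of 1.61 Å at the transition state. The forecast of 1.85 Å for C8-C9 was 0.24 Å too long.

Lengths alone do not tell how far a bond has changed, and a second gauge is needed: by bond order is meant the Wiberg bond order in the IAO basis, by charge the IAO charge, at B3LYP-D3(BJ)/def2-SVP. At the saddle point the computed structure has C1-C9 with a bond order of 0.65 at the transition state and C8-C9 with a bond order of 0.69. Set against the two ends of the path, C1-C9 has covered 56% of the way to its product bond order, whereas C8-C9 has covered 32% of the way to its product bond order. The two bonds that only change their order are found as C1-C8 with a bond order of 1.12 and C1-N3 with a bond order of 1.31. On average the two forming and breaking bonds stand at 44% of their change in bond order. As for where the saddle point lies on the path, the blind forecast that the transition state would be central holds: the saddle point is central.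

What remains is the height, and before any energy its convention has to be known: unless something else is named, an energy here is an electronic energy at ωB97M-V/def2-TZVP on geometries from B3LYP-D3(BJ)/def2-SVP in the gas phase, and a barrier is counted from the minimum at the reactant end of the path. How much does the answer depend on the functional? With the geometry fixed, with the saddle point and the minima on both sides kept as optimised at B3LYP-D3(BJ)/def2-SVP, the barrier in electronic energy above the minimum at the reactant end of the path in the gas phase comes to 23.3 kcal/mol at B3LYP-D3(BJ)/def2-SVP, 26.0 kcal/mol at M06-2X/def2-TZVP and 28.8 kcal/mol at ωB97M-V/def2-TZVP. Concerning the height of the climb, the blind forecast of 20.0 kcal/mol for the barrier in electronic energy above the minimum at the reactant end of the path at ωB97M-V/def2-TZVP//B3LYP-D3(BJ)/def2-SVP in the gas phase was 8.8 kcal/mol too low.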